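`CN(C)C(=O)[C@@:5](C)([CH3:4])[Se@@:7](C)=[O:1]`

C5 carries four groups as drawn: a dimethylamide group through its carbonyl carbon, a methyl group, a second methyl group whose carbon is C4, and the selenium atom Se7, and Se7 in turn bears a methyl group and the oxygen O1 by a double bond. The step is drawn as `CN(C)C(=O)[C@@:5](C)([CH3:4])[Se@@:7](C)=[O:1]>>CN(C)C(=O)[C:5](C)=[CH2:4].C[Se:7][OH:1]`. As drawn, from left to right, this step is a selenoxide syn elimination. The left side is a single molecule, `CN(C)C(=O)C(C)(C)[Se@@](C)=O`. The right side holds two separate molecules. One is `[CH2:4]=[C:5](C)C(=O)N(C)C`, an unsaturated amide whose methylene end is C4, with C5 bearing the remaining methyl group and the amide carbonyl carbon. The other is `C[Se:7][OH:1]`, in which selenium bears a methyl group and a hydroxyl group made of O1 and the former H4. H4 passes from C4 to O1: the H4-C4 bond breaks and the H4-O1 bond forms. The C5-Se7 bond also breaks. C4-C5 rises to a double bond. The selenium-oxygen link, drawn double on the left, is drawn single on the right, and Se7 carries two single bonds there, one to its methyl group and one to O1. Both levels are run on one set of geometries, from B3LYP-D3(BJ)/def2-SVP; by reaction energy is meant the difference between the separate, relaxed molecules of the two sides; the comparison is of electronic energies in the gas phase. The reaction energy of this step is 1.3 kcal/mol at M06-2X/def2-TZVP, 2.6 kcal/mol at ωB97M-V/def2-TZVP: the reaction energy shifts by +1.3 kcal/mol. For this class (99 counted steps), the median shift is +1.0 kcal/mol, with eight of ten between +0.6 kcal/mol and +1.4 kcal/mol; this step is among those counted and lies inside that span. On a further step of the class, the class's rule gives that step's reaction energy at ωB97M-V/def2-TZVP as the one at M06-2X/def2-TZVP plus 1.0 kcal/mol, allowing 0.4 kcal/mol, that span's farthest reach from its median; the margin tells how well the one level can stand in for the other in this class, not how accurate either is. This step by the rule: 1.3 kcal/mol plus 1.0 kcal/mol comes to 2.3 kcal/mol, where ωB97M-V/def2-TZVP gives 2.6 kcal/mol, 0.3 kcal/mol away, inside the margin.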